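`C[CH:1]=[O:3].N[CH:4]=[O:8]`

C1-O8 and O3-C4 have to form, while C1-O3 drops to a single bond and C4-O8 drops to a single bond, in the same step. The reaction is `C[CH:1]=[O:3].N[CH:4]=[O:8]>>C[C@H:1]1[O:8][C@@H:4](N)[O:3]1`: the carbonyl oxygen O3 of one partner reaches the carbonyl carbon C4 of `N[CH:4]=[O:8]`, the carbonyl oxygen O8 of `N[CH:4]=[O:8]` reaches C1, and the product holds a ring of four atoms, C1, O8, C4 and O3.

A second reaction differs in one group. Where `C[CH:1]=[O:3]` has hydrogen on C1, `C[C:1](N)=[O:3]` has an amino group there, and `N[CH:4]=[O:8]` stays as it was. The group sits directly on a reacting atom, one that gains a bond in C1-O8. A sceptic wants three things settled before saying anything about this change. How high is the barrier in each member? Does the group touch only the bond on its own carbon, or O3-C4 as well? And where does each reaction end?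

Energies call for a convention. The level is ωB97M-V/def2-TZVP//B3LYP-D3(BJ)/def2-SVP in the gas phase and the energies are given in electronic energy, unless something else is named; a barrier is counted from the complex of the two partners. What, then, does the amino group do to the barrier? From the hydrogen member to the amino member the barrier in electronic energy above the complex of the two partners at ωB97M-V/def2-TZVP//B3LYP-D3(BJ)/def2-SVP in the gas phase goes up by 8.6 kcal/mol, from 40.6 kcal/mol to 49.2 kcal/mol.

For the atoms, the transition states have to be opened up and the terms fixed. The bond orders are of Wiberg's kind, in the IAO basis and the charges are IAO charges, at B3LYP-D3(BJ)/def2-SVP. Where on the path does each saddle point stand? The transition state is central in both members.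

The group stands on C1. The bond to ask about next is C1-O8, the new bond on that carbon. How long is it in each member? C1-O8 at the transition state of the amino member, 1.83 Å, is longer than that bond at the transition state of the hydrogen member, 1.67 Å. Then O3-C4, the new bond on the partner's carbon: what has become of that distance? O3-C4 at the transition state of the amino member, 1.76 Å, is shorter than that bond at the transition state of the hydrogen member, 1.99 Å.

Each member has to be read on its own as well. Inside the hydrogen member, which new bond has come further? At the transition state of the hydrogen member, O3-C4 is less advanced than C1-O8, and C1-O8 at the transition state of the hydrogen member, 1.67 Å, is shorter than O3-C4, 1.99 Å. In the amino member, how do the two lengths compare? C1-O8 at the transition state of the amino member, 1.83 Å, is longer than O3-C4, 1.76 Å.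

What charge do the four reacting atoms carry? Start at the carbon with the group, where the charge on C1 at the transition state of the hydrogen member, 0.33 e, is more negative than that at the transition state of the amino member, 0.51 e. On the oxygen arriving there, the charge on O8 at the transition state of the amino member, -0.59 e, is more negative than that at the transition state of the hydrogen member, -0.46 e. For the pair O3 and C4, the charge on O3 at the transition state of the hydrogen member, -0.62 e, is more negative than that at the transition state of the amino member, -0.57 e, and the charge on C4 at the transition state of the hydrogen member, 0.37 e, and that at the transition state of the amino member, 0.39 e, are about the same.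

Where does each reaction end? The reaction energy in electronic energy between the minima at the two ends of the path at ωB97M-V/def2-TZVP//B3LYP-D3(BJ)/def2-SVP in the gas phase for the hydrogen member, 16.9 kcal/mol, is lower than that for the amino member, 30.0 kcal/mol.

Does the barrier go along with the O3-C4 distance at the transition state?

In this pair the lower barrier in electronic energy above the complex of the two partners at ωB97M-V/def2-TZVP//B3LYP-D3(BJ)/def2-SVP in the gas phase goes with the longer O3-C4 distance at the transition state.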